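At the transition state of this step, how far has each reacting bond come? I start from the drawing: `C[C:8](=[S:6])[O:2][c:5]1cccc(-c2cc(F)cc(F)c2)c1>>C[C:8]([S:6][c:5]1cccc(-c2cc(F)cc(F)c2)c1)=[O:2]`. The step drawn here, read from left to right, is a 1,3 shift of an aryl group from oxygen to sulfur in O-aryl thiono compounds.

I read the left side. C8 carries a methyl group, a double bond to S6 and a single bond to O2. O2 sits on C5, a carbon of a six-membered ring. C5 carries nothing else beyond its two ring neighbours. That ring holds a difluorophenyl group at the position meta to C5. The two fluorines sit on the outer ring, and neither touches a reacting atom.

Now the right side. C5 sits on S6, and C8 carries a double bond to O2. So C5-S6 forms and C5-O2 breaks. O2-C8 rises to a double bond. C8-S6 drops to a single bond. S6 and O2 are both bound to C8 on each side of the arrow, so C5 moves between two neighbours of one carbon. I commit to that list of bonds.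

The open questions are clear to me. Does C5 make the trip in one go, or is there a resting point on the way? How long are the two reacting bonds at the top? Which of O2 and S6 takes up charge? How high is the climb, and where does it end?

The resting point comes up straight away. The path runs in one stage.

Next I need yardsticks for the distances. The two ends of the path supply them: C5-O2 at 1.39 Å at the reactant end of the path, and C5-S6 at 1.78 Å at the product end of the path. The transition state has C5-S6 at 2.29 Å and C5-O2 at 1.87 Å at the transition state.

Distances alone leave me short, so I turn to bond orders. The charges are IAO charges and the bond orders are of Wiberg's kind, in the IAO basis. The two reacting bonds stand with C5-S6 with a bond order of 0.54 at the transition state and C5-O2 with a bond order of 0.43. The bonds around C8 answer with O2-C8 with a bond order of 1.49 and C8-S6 with a bond order of 1.37.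

How far does that put each reacting bond? C5-S6 has made 53% of its change in bond order, and C5-O2 has made 55% of its change in bond order. C5-O2 and C5-S6 are about equally far along at the transition state, with a synchronicity of 0.98 at the transition state. Where on the path does that leave me? The saddle point is central.

Now the charge. For O2 I find -0.28 e on O2 at the reactant end of the path, then -0.35 e on O2 at the transition state. For S6 I find -0.14 e on S6 at the reactant end of the path, then -0.04 e on S6 at the transition state.

That leaves the energies. Unless the sentence names something else, read every energy as electronic energy at B3LYP-D3(BJ)/def2-SVP in the gas phase and every barrier as measured from the minimum at the reactant end of the path. The calculation gives a 41.8 kcal/mol barrier at B3LYP-D3(BJ)/def2-SVP in the gas phase, in electronic energy, above the minimum at the reactant end of the path. The step closes with a -10.6 kcal/mol reaction energy at B3LYP-D3(BJ)/def2-SVP in the gas phase, in electronic energy, between the minima at the two ends of the path.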